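I start with the drawn reaction of the methoxymethyl member: `C1CC1[N+:2](=[CH2:7])[O-:1].COCC[C:8]#[CH:4]>>COCC[C:8]1=[CH:4][CH2:7][N:2](C2CC2)[O:1]1`. The 3-pyridyl member is drawn like this: `C1CC1[N+:2](=[CH2:7])[O-:1].c1cncc(C[C:8]#[CH:4])c1>>c1cncc(C[C:8]2=[CH:4][CH2:7][N:2](C3CC3)[O:1]2)c1`. The nitrone `[CH2:7]=[N+:2]([O-:1])C1CC1` is the same in both. N2 carries a cyclopropyl group and the formal positive charge. O1 carries the formal negative charge. C7 is a bare methylene end. On the other side, C4 is the terminal alkyne carbon and bears one hydrogen. C8 is the internal alkyne carbon, and it bears a saturated methylene in both members.

Now I find the change. It sits on that methylene, on no reacting atom but on a neighbour of one. In `C#CCCOC` a second methylene leads on to a methoxy oxygen. In `C#CCc1cccnc1` a pyridine ring stands on the first methylene.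

I fix the bonds next. C7-C4 forms. O1-C8 forms. C7-N2 drops to a single bond. C4-C8 drops from a triple to a double bond. A ring of five atoms closes.

What should such a remote change do? The forecaster reasoned that saturated carbons insulated both groups from the reacting atoms. It reasoned that the alkyne would feel each group only through weak inductive effects. The forecaster thought the pyridine ring would withdraw a little more strongly and make the attack of O1 on C8 marginally easier. It also expected the ring to find a small stabilizing contact at the transition state. The forecaster concluded that the two barriers would count as the same, with the 3-pyridyl member slightly below.

What follows is electronic energy at ωB97M-V/def2-TZVP on geometries from B3LYP-D3(BJ)/def2-SVP in the gas phase, with each barrier counted from the separated molecules, wherever nothing else is named. The blind forecast that the two barriers would come out about the same does not hold: the barrier in electronic energy above the separated molecules at ωB97M-V/def2-TZVP//B3LYP-D3(BJ)/def2-SVP in the gas phase for the methoxymethyl member, 13.3 kcal/mol, is higher than that for the 3-pyridyl member, 10.1 kcal/mol. On the size of the gap, the blind forecast of 0.6 kcal/mol for the gap between the two barriers in electronic energy above the separated molecules at ωB97M-V/def2-TZVP//B3LYP-D3(BJ)/def2-SVP in the gas phase came out 2.6 kcal/mol too small. I write the result down from one member to the other: the barrier in electronic energy above the separated molecules at ωB97M-V/def2-TZVP//B3LYP-D3(BJ)/def2-SVP in the gas phase of the 3-pyridyl member lies 3.2 kcal/mol below that of the methoxymethyl member.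

Now I go to the transition states. I ask about O1-C8, then C7-C4. The bond orders are of Wiberg's kind, in the IAO basis, at B3LYP-D3(BJ)/def2-SVP. The two members are about the same in the C7-C4 distance, the O1-C8 distance, the mean share of their change in bond order that the two forming bonds have made and the synchronicity, all at the transition state. Where on the path do these structures sit? The transition state is early in both members.

Where does the step end? The reaction energy in electronic energy between the separate, relaxed molecules of the two sides at ωB97M-V/def2-TZVP//B3LYP-D3(BJ)/def2-SVP in the gas phase for the 3-pyridyl member, -54.3 kcal/mol, is lower than that for the methoxymethyl member, -52.3 kcal/mol. I close on the barriers of the geometry calculation: the barrier in electronic energy above the separated molecules at B3LYP-D3(BJ)/def2-SVP in the gas phase for the 3-pyridyl member, 4.8 kcal/mol, is lower than that for the methoxymethyl member, 6.6 kcal/mol.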